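In `[CH:6]#[N+:3][NH-:4].C/[N:9]=[CH:2]/CCC#N>>C[N:9]1[CH:6]=[N:3][NH:4][C@@H:2]1CCC#N`, which bonds have to be made and which broken, atom by atom?

The step drawn here, read from left to right, is a 1,3-dipolar cycloaddition of a nitrile imine to an imine.

Two bonds have to be made, C6-N9 and N4-C2, and no pair of bonded atoms comes apart. The left side holds two molecules. The nitrile imine is a chain of three heavy atoms: C6 carries one hydrogen and a triple bond to N3, N3 bears the formal positive charge, and N4 bears the formal negative charge and one hydrogen. The imine has a double bond between N9 and C2; N9 carries a methyl group, and C2 carries one hydrogen and a chain of two methylene groups ending in a cyano group. The right side is one molecule, uncharged, with a ring of five atoms: N9, C6, N3, N4 and C2 in that sequence. N9-C2 drops to a single bond. C6-N3 is a double bond in the ring. N9 is bonded to three carbons there: the methyl carbon, C6 and C2. C2 is a stereocentre, drawn with one defined configuration, and bears N9, N4, its hydrogen and the cyano-ended chain.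

One set of geometries, optimised at B3LYP-D3(BJ)/def2-SVP, serves both levels; electronic energies in the gas phase are used throughout; by reaction energy is meant the difference between the separate, relaxed molecules of the two sides. The reaction energy of this step is -58.9 kcal/mol at B3LYP-D3(BJ)/def2-SVP, -52.8 kcal/mol at B3LYP-D3(BJ)/def2-TZVP: the reaction energy shifts by +6.1 kcal/mol. In this class, with 56 steps counted, the median shift is +7.8 kcal/mol, with eight of ten between +6.6 kcal/mol and +9.8 kcal/mol; this step, one of those counted, lies under that span. On a further step of the class, add 7.8 kcal/mol to the value at B3LYP-D3(BJ)/def2-SVP, and the result estimates that step's reaction energy at B3LYP-D3(BJ)/def2-TZVP, give or take 2.0 kcal/mol, that span's farthest reach from its median; such a margin covers the move from one level to the other and says nothing of the error left at the second. For this step the rule yields -58.9 kcal/mol plus 7.8 kcal/mol, that is -51.1 kcal/mol; the calculation at B3LYP-D3(BJ)/def2-TZVP has -52.8 kcal/mol; the two values lie 1.7 kcal/mol apart, inside the margin; taken over unchanged, the value at B3LYP-D3(BJ)/def2-SVP would lie 6.1 kcal/mol from the one at B3LYP-D3(BJ)/def2-TZVP; a step beyond the span's end nearer the median can still lie inside the margin, which is the span's longer side.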